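In `C[C:9](=[O:5])[N:1](c1ccc(Br)cc1)[SiH3:4]>>C/[C:9]([O:5][SiH3:4])=[N:1]\c1ccc(Br)cc1` the bond to make is Si4-O5 and the bond to break is Si4-N1. As drawn, from left to right, this step is a 1,3-shift of a silyl group from nitrogen to oxygen. The left side, `C[C:9](=[O:5])[N:1]([SiH3:4])c1ccc(Br)cc1`, is an acetamide whose nitrogen carries no hydrogen. N1 has three partners: the carbonyl carbon C9, the silicon Si4, and a benzene ring with a bromine para to N1. C9 holds O5 by a double bond and also carries a methyl group. Si4 has three hydrogens beside its bond to N1. The right side, `C/[C:9](=[N:1]\c1ccc(Br)cc1)[O:5][SiH3:4]`, is a silyl imidate. Here O5 has two partners, C9 and Si4, and Si4 has its three hydrogens beside the new bond to O5. N1-C9 rises to a double bond, and C9-O5 drops to a single bond. N1 is left with two partners, C9 and the ring carbon. C9 has three: O5, N1 and the methyl carbon. The drawing fixes the geometry of the new double bond: the benzene ring and the methyl group stand on the same side of it, with O5 across from the ring. Both molecules are neutral as drawn. The comparison is of electronic energies in the gas phase; the geometries come from B3LYP-D3(BJ)/def2-SVP and stay the same at both levels; reaction energies are differences between the reactant and the product, each at its lowest located minimum. At B3LYP-D3(BJ)/def2-SVP this step's reaction energy is 2.5 kcal/mol; at ωB97M-V/def2-TZVP it is 1.1 kcal/mol, a shift of -1.4 kcal/mol. For this class (198 counted steps), the shift has its median at -1.7 kcal/mol; -2.9 kcal/mol to -1.3 kcal/mol holds eight of ten; among those counted, this step lies inside that span. For a further step in this class, the estimate of the reaction energy at ωB97M-V/def2-TZVP is the value at B3LYP-D3(BJ)/def2-SVP less 1.7 kcal/mol; 1.2 kcal/mol is the margin (how far that span reaches from its median); the margin is on the shift between the two levels alone, not on how accurate either level is. Worked on this step, 2.5 kcal/mol less 1.7 kcal/mol makes 0.8 kcal/mol; the calculation at ωB97M-V/def2-TZVP has 1.1 kcal/mol; the difference, 0.3 kcal/mol, is inside the margin.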